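`N#C[C@H:2]1[C:4](=O)[CH:9]=[C:8]1c1ccccn1`

Which of the bonds C4-C2, C4-C9, C8-C2 and C9-C8 have to be made or broken in `N#C[C@H:2]1[C:4](=O)[CH:9]=[C:8]1c1ccccn1>>N#C/[CH:2]=[C:8](/c1ccccn1)[CH:9]=[C:4]=O`? The step drawn here, read from left to right, is an electrocyclic ring opening of a cyclobutenone to a vinylketene.

No new pair of atoms is joined. C4-C2 breaks, C8-C2 rises to a double bond, C4-C9 rises to a double bond, and C9-C8 drops to a single bond.

What is the molecule on the left? It is a four-membered carbocycle with one ketone carbonyl and one ring double bond. C4 carries the carbonyl oxygen and is bonded to C2 and C9. C9 bears one hydrogen. C8 carries a pyridine ring, attached through the ring carbon next to the pyridine nitrogen. C2 is a stereocentre with one hydrogen and a cyano group.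

What is the molecule on the right? It is an open chain running from C2 through C8 and C9 to C4, and it ends in the ketene oxygen on C4. C2 is now an alkene carbon and no longer a stereocentre. As drawn, the cyano group on C2 and the pyridine ring on C8 stand trans across the new alkene.

Each reaction energy is taken between the minima at the two ends of the path; the two levels differ in how the energy is computed, not in the structures: the geometries are those of B3LYP-D3(BJ)/def2-SVP; all energies are electronic energies in the gas phase. The reaction energy of this step is -7.6 kcal/mol at B3LYP-D3(BJ)/def2-SVP, -4.0 kcal/mol at ωB97M-V/def2-TZVP, a shift of +3.6 kcal/mol. Over 127 counted steps of this class, shifts run from +1.9 kcal/mol to +5.0 kcal/mol in eight cases of ten, with a median of +3.3 kcal/mol; this step, one of those counted, lies inside that span. With a further step of this class in hand, the estimate of the reaction energy at ωB97M-V/def2-TZVP is the value at B3LYP-D3(BJ)/def2-SVP plus 3.3 kcal/mol, usually to within 1.7 kcal/mol (how far that span reaches from its median); what the margin covers is the shift's spread among the counted steps, not the error of either level. Applied to this step, the rule turns -7.6 kcal/mol into -4.3 kcal/mol (plus 3.3 kcal/mol), against -4.0 kcal/mol at ωB97M-V/def2-TZVP; the difference, 0.3 kcal/mol, is inside the margin.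

How often such an estimate holds was counted on some computed cases of the class; for further cases it may hold less often.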